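`C[C@H:5]1[O:1][C:6](=O)[CH2:7][CH:2]=[C:8]1C(=O)C(F)(F)F>>C/[CH:5]=[C:8](\C(=O)C(F)(F)F)[CH:2]=[CH2:7].O=[C:6]=[O:1]`

`COc1cccc([C:8]2=[CH:2][CH2:7][C:6](=O)[O:1][C@H:5]2C)c1>>COc1cccc(/[C:8]([CH:2]=[CH2:7])=[CH:5]\C)c1.O=[C:6]=[O:1]`

As drawn, from left to right, either reaction is a retro-hetero-Diels-Alder loss of carbon dioxide from a 3,6-dihydro-2-pyranone to a diene.

Same in the trifluoroacetyl member and the 3-methoxyphenyl member: the reactant is a six-membered cyclic ester with one ring double bond and one methyl group. Walking round the ring by labels: O1 is the ring oxygen, bonded to the carbonyl carbon C6; C6 is bonded to the methylene carbon C7; C7 is bonded to C2; C2 is double-bonded to C8; C8 is bonded to C5; and C5, which carries the methyl group and a hydrogen, is bonded to O1. As drawn, C7-C6 breaks and C5-O1 breaks. No bond forms between atoms that were unconnected. In the same step, C7-C2 rises to a double bond, C8-C5 rises to a double bond, O1-C6 rises to a double bond, and C2-C8 drops to a single bond. Products: carbon dioxide, made of C6, O1 and the carbonyl oxygen, and an open-chain diene with its double bonds at C7-C2 and C8-C5, the methyl group staying on C5.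

The one change sits on C8. The trifluoroacetyl member has a trifluoroacetyl group there, attached through its ketone carbon. The 3-methoxyphenyl member has a 3-methoxyphenyl group there, attached through a benzene ring carbon, with the methoxy group meta to that carbon. So the group is on a reacting atom: C8 is in neither breaking bond, its bonds to C2 and C5 change order, and it stands next to C5, an atom of a breaking bond.

The energies at both levels rest on the geometries optimised at B3LYP-D3(BJ)/def2-SVP; the two barriers have one kind of zero: the reactant at its lowest located minimum; two barriers that lie 1.0 kcal/mol or less apart count as too close to call; electronic energy and the gas phase hold for every barrier here. The barriers at B3LYP-D3(BJ)/def2-SVP are 38.1 kcal/mol for the trifluoroacetyl member and 37.2 kcal/mol for the 3-methoxyphenyl member: the two lie 0.9 kcal/mol apart, too close to call. At ωB97M-V/def2-TZVP the barrier is 43.7 kcal/mol for the trifluoroacetyl member and 42.5 kcal/mol for the 3-methoxyphenyl member; between the two lies a gap of 1.2 kcal/mol, the 3-methoxyphenyl member being the lower. With the change of level the trifluoroacetyl member's barrier moves by +5.6 kcal/mol and the 3-methoxyphenyl member's by +5.3 kcal/mol; taken as the 3-methoxyphenyl member's barrier less the trifluoroacetyl member's, the gap is -0.9 kcal/mol at B3LYP-D3(BJ)/def2-SVP and -1.2 kcal/mol at ωB97M-V/def2-TZVP, a move of 0.3 kcal/mol. Over 387 counted pairs, made of 306 reactions of this class, 5.7 kcal/mol is the median size of a barrier's move and 0.6 kcal/mol that of a gap's; eight of ten gaps move by 1.3 kcal/mol or less; among the 267 pairs with a called gap at B3LYP-D3(BJ)/def2-SVP the order is the same at ωB97M-V/def2-TZVP for 226, the other way round for none and too close to call for 41; this pair is among those counted. For a further pair of this class, the gap at ωB97M-V/def2-TZVP is usually found within 1.3 kcal/mol of the gap at B3LYP-D3(BJ)/def2-SVP; against a gap's 0.6 kcal/mol, a barrier's own median move is 5.7 kcal/mol: twice as much or more; these numbers leave aside how near either level comes to the truth. The gap of this pair moves by 0.3 kcal/mol, which lies within the 1.3 kcal/mol of eight in ten; and an order that cannot be called at B3LYP-D3(BJ)/def2-SVP is called at ωB97M-V/def2-TZVP: the lower barrier is the 3-methoxyphenyl member's.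

How often such an estimate holds was counted on some computed cases of the class; for further cases it may hold less often.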